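The bonds to make and break carry their atom labels in this drawing: `CC(C)(C)[C:1](=[O:9])[Si:2](C)(C)C>>CC(C)(C)[C:1][O:9][Si:2](C)(C)C`. The step drawn here, read from left to right, is a 1,2-shift of silicon from carbon to oxygen in an acylsilane. Si2-O9 forms, Si2-C1 breaks, and C1-O9 drops to a single bond. Those are the three bonds to keep an eye on, and all three run between the same three atoms: C1, O9 and Si2.

Take the left side, `CC(C)(C)[C:1](=[O:9])[Si:2](C)(C)C`. C1 is a carbonyl carbon with three partners: O9 through a double bond, Si2 through a single bond, and the central carbon of a tert-butyl group through another single bond. O9 is a terminal oxygen, bonded to C1 and to nothing else. Si2 carries three methyl groups, and its fourth bond goes to C1. So the carbonyl carbon sits between a tert-butyl group and a trimethylsilyl group, and the atom next to C1 on each side bears three methyl groups. There is no hydrogen on C1, on O9 or on Si2.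

Now the right side, `CC(C)(C)[C:1][O:9][Si:2](C)(C)C`. The trimethylsilyl group has moved over to O9 as a whole: its three methyl groups stay on Si2, and silicon still has four bonds, with O9 in the place that C1 held. O9 now has two single bonds, one to C1 and one to Si2. C1 is left with two bonds, one to the central carbon of the tert-butyl group and one to O9, and it is drawn with no formal charge. The product is therefore a carbene, with the tert-butyl group and the oxygen-bound trimethylsilyl group as the two substituents on the carbene carbon.

The bond from C1 to the tert-butyl group is drawn on both sides and has no part in the change. The methyl groups on silicon keep their bonds as well. One molecule goes in and one molecule comes out, with the same atoms on both sides, so the product is an isomer of the starting acylsilane. All that has happened is that one silicon atom has crossed from the carbon end of the carbon-oxygen bond to the oxygen end.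

How far a bond has come means the share that it has made of its change in Wiberg bond order between the path's two ends; energies are electronic, at B3LYP-D3(BJ)/def2-SVP, in the gas phase, counted from the minimum at the reactant end of the path. The barrier comes to 36.6 kcal/mol, the reaction energy to +30.4 kcal/mol. The saddle point in numbers: Si2-O9 1.86 Å (bond order 0.43) and Si2-C1 2.07 Å (bond order 0.45). At the saddle point the two forming and breaking bonds have come 55% of their way on the mean; its class, 50 steps computed alike, has a median of 56%, with eight of ten from 50% to 62%: this step lies inside that span. Of these steps the half with a reaction energy of +32.5 kcal/mol or under has its saddle points at a median of 51%, the other half at 58%: in this class the bonds have come less far at the saddle points of the less uphill steps; this step is of the less uphill half. Beside two other classes computed alike, from the most downhill on, each with its median reaction energy and the median of how far the bonds have come at its saddle points: 156 steps of the kind a 1,3-dipolar cycloaddition of a nitrile imine to an alkyne: -108.0 kcal/mol, 15%; 337 steps of the kind a retro-Diels-Alder loss of dinitrogen from a 3,6-dihydropyridazine to a diene: -31.5 kcal/mol, 39%; this step's own class, 50 steps: +32.5 kcal/mol, 56%. In this step's class the bonds have come within 6 points of the class's median in eight of ten or more of the steps: so much to allow for on a next step of the class; less far the less uphill that next step is. With the geometries unchanged, a better level, ωB97M-V/def2-TZVP, gives this step a barrier of 29.2 kcal/mol and a reaction energy of +23.8 kcal/mol. At ωB97M-V/def2-TZVP the median reaction energy for this step's class would be about +26 kcal/mol in place of +32.5 kcal/mol.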